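`C1CC1[N+:6](=[CH2:9])[O-:2].C[C:8](C)=[CH:3][N+](=O)[O-]`

When nothing changes but the group on C3, what at the transition state goes along with the barrier?

Let us draw the nitro member on the board: `C1CC1[N+:6](=[CH2:9])[O-:2].C[C:8](C)=[CH:3][N+](=O)[O-]>>C[C:8]1(C)[CH2:9][N:6](C2CC2)[O:2][C@H:3]1[N+](=O)[O-]`. The left-hand partner is `C1CC1[N+:6](=[CH2:9])[O-:2]`, a dipole with a positive N6 between a negative O2 and the methylene carbon C9, and with a cyclopropyl ring on N6. The right-hand partner is `C[C:8](C)=[CH:3][N+](=O)[O-]`, a double bond between C8, which bears two methyl groups, and C3, which bears one hydrogen and the nitro group.

Reading across the arrow, we see C9 joined to C8 and O2 joined to C3, and those are the two bonds that form. The drawn C9-N6 double bond drops to a single bond, and the drawn C8-C3 double bond drops to a single bond. The reacting atoms O2, N6, C9, C8 and C3 make up a ring of five atoms, and the drawn product `C[C:8]1(C)[CH2:9][N:6](C2CC2)[O:2][C@H:3]1[N+](=O)[O-]` carries that ring, with the nitro group on C3 and the two methyl groups on C8.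

All four members share this much: the same dipole, the same two new bonds, the same ring of five atoms at the transition state. C8 keeps its two methyl groups in every member as well. What differs, then? One group, and it sits directly on C3, the alkene carbon that receives O2. The other three alkenes are `CC(C)=CC(=O)C(F)(F)F` with the trifluoroacetyl group, `CC(C)=CC(F)F` with the difluoromethyl group and `CC(C)=CC(F)(F)F` with the trifluoromethyl group.

We can sort them as drawn. In the nitro and trifluoroacetyl members, the atom attached to C3 carries a double bond to oxygen: a nitrogen in one, a carbonyl carbon in the other. The trifluoroacetyl group has its three fluorines on the next carbon out. In the difluoromethyl and trifluoromethyl members, the atom attached to C3 is a saturated carbon bearing two or three fluorines, with no double bond in the group. So the board holds two pairs. How high is the climb for each pair, and what changes along with it?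

We need one convention for the energies. Unless the sentence names something else, read every energy as electronic energy at ωB97M-V/def2-TZVP on geometries from B3LYP-D3(BJ)/def2-SVP in the gas phase and every barrier as measured from the separated molecules.

For the nitro and trifluoroacetyl members, the barrier in electronic energy above the separated molecules at ωB97M-V/def2-TZVP//B3LYP-D3(BJ)/def2-SVP in the gas phase for the nitro member, 13.3 kcal/mol, is higher than that for the trifluoroacetyl member, 11.7 kcal/mol. We turn to the other pair on the board, where the barrier in electronic energy above the separated molecules at ωB97M-V/def2-TZVP//B3LYP-D3(BJ)/def2-SVP in the gas phase for the difluoromethyl member, 14.2 kcal/mol, and that for the trifluoromethyl member, 15.0 kcal/mol, are about the same. Across all four, the calculation spans a range of 3.3 kcal/mol between the lowest and the highest value of the barrier in electronic energy above the separated molecules at ωB97M-V/def2-TZVP//B3LYP-D3(BJ)/def2-SVP in the gas phase in the series.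

Now we set one quantity at a time beside those barriers. We begin at the end of the path, with the energy between the two sides. In rising order of the reaction energy in electronic energy between the separate, relaxed molecules of the two sides at ωB97M-V/def2-TZVP//B3LYP-D3(BJ)/def2-SVP in the gas phase: the nitro member, -38.7 kcal/mol; the difluoromethyl member, -35.2 kcal/mol; the trifluoromethyl member, -33.1 kcal/mol; the trifluoroacetyl member, -28.8 kcal/mol.

Next we move back to the transition states, and first we fix our terms: bond orders are Wiberg bond orders in the IAO basis and charges are IAO charges, at B3LYP-D3(BJ)/def2-SVP. What charge does C3, the carbon bearing the varied group, carry at that point? In rising order of the charge on C3 at the transition state: the trifluoroacetyl member, -0.21 e; the trifluoromethyl member, -0.16 e; the difluoromethyl member, -0.13 e; the nitro member, -0.10 e. And its partner C8, with the two methyl groups? In rising order of the charge on C8 at the transition state: the difluoromethyl member, 0.01 e, and the trifluoromethyl member, 0.01 e, about the same; the nitro member, 0.04 e; the trifluoroacetyl member, 0.07 e.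

Where along the path does each transition state stand? The transition state of the nitro member is early, and the transition state of the trifluoroacetyl member is early. Over on the other pair, the transition state of the difluoromethyl member is central, and the transition state of the trifluoromethyl member is central. Between the two new bonds, how do the nitro and trifluoroacetyl members stand? C9-C8 is further along than O2-C3 at the transition state of the nitro member, and C9-C8 is further along than O2-C3 at the transition state of the trifluoroacetyl member.

That leaves the distances themselves. Across the four members, how far apart are C9 and C8 at the transition state? In rising order of the length of C9-C8 at the transition state: the trifluoroacetyl member, 1.93 Å, and the nitro member, 1.96 Å, about the same; the trifluoromethyl member, 2.05 Å, and the difluoromethyl member, 2.06 Å, about the same. Does this distance go along with the barrier? Among the four members, in every pair that differs in both, the lower barrier in electronic energy above the separated molecules at ωB97M-V/def2-TZVP//B3LYP-D3(BJ)/def2-SVP in the gas phase goes with the shorter C9-C8 distance at the transition state; in one further pair the barrier differs though that distance does not. Now the other new bond, O2-C3. How far apart are O2 and C3 at the transition state? In rising order of the length of O2-C3 at the transition state: the trifluoromethyl member, 2.13 Å, and the difluoromethyl member, 2.14 Å, about the same; the nitro member, 2.32 Å; the trifluoroacetyl member, 2.47 Å. Does this distance go along with the barrier as well? Among the four members, in every pair that differs in both, the lower barrier in electronic energy above the separated molecules at ωB97M-V/def2-TZVP//B3LYP-D3(BJ)/def2-SVP in the gas phase goes with the longer O2-C3 distance at the transition state.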